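Start with what the forecaster could see, and what it could not. You sit in the same seat: it had the structures, the bonds that change, the level, the medium and the question asked, and it had no number from the calculation. Here is the step as drawn, with the reacting atoms labelled: `C/[C:3](=[CH:5]/[C:9](C(F)(F)F)=[O:1])[O:7][C:4](=O)CC#N>>C[C:3](/[CH:5]=[C:9](/C(F)(F)F)[O:1][C:4](=O)CC#N)=[O:7]`.

The step drawn here, read from left to right, is a 1,5-shift of an acyl group between the two oxygens of an enol ester of a 1,3-dicarbonyl compound.

Read the left side with me. C4 is the carbonyl carbon of the acyl group, and a methylene carrying the cyano group hangs on it. C4 is bonded to O7, and O7 sits on C3, which also carries a methyl group. From C3 a double bond runs to C5, and C5 is joined to C9. C9 carries the trifluoromethyl group and the second oxygen, O1, as a carbonyl oxygen. What has to happen? O1-C4 forms and O7-C4 breaks. Along the chain between the two oxygens the double bonds move: C3-O7 rises to a double bond, C9-C5 rises to a double bond, O1-C9 drops to a single bond and C5-C3 drops to a single bond. So the acyl group ends on the oxygen of the carbon that bears the trifluoromethyl group, and C3 becomes a ketone carbon.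

What would you guess from this alone? The forecaster pictured one concerted shift, with partial tetrahedral character at C4 and both oxygen-to-carbon bonds partly made. The forecaster guessed a barrier for a shift of this kind from that picture. The forecaster reasoned that the trifluoromethyl group on C9 would leave O1 a weak nucleophile. It expected both O1-C4 and O7-C4 to be stretched at the transition state, with the forming bond marginally longer. The forecaster concluded that the transition state should be central and nearly symmetric.

Now, what does the calculation give? The saddle point has a single imaginary frequency of 361i cm-1. Of the stretching of the two forming and breaking bonds in the imaginary mode, O1-C4 makes up 48%.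

Take the bond that forms. The new bond ends with O1-C4 measuring 1.38 Å at the product end of the path, and at the saddle point the optimised structure has O1-C4 measuring 1.70 Å at the transition state. For the forming bond, the forecast of 1.98 Å for O1-C4 is 0.28 Å longer than the calculated value.

The bond that breaks starts from O7-C4 measuring 1.37 Å at the reactant end of the path, and the saddle point has O7-C4 measuring 1.71 Å at the transition state. The forecast of 1.95 Å for O7-C4 is 0.24 Å longer than the calculated value.

How high is that saddle point? You need the convention to read the answer: unless something else is named, an energy here is a free energy (low modes after Grimme, 1 M) at ωB97M-V/def2-TZVP on geometries from B3LYP-D3(BJ)/def2-SVP in the gas phase, and a barrier is counted from the minimum at the reactant end of the path. With the saddle point and the minima on both sides kept as optimised at B3LYP-D3(BJ)/def2-SVP, the barrier in free energy (low modes after Grimme, 1 M) above the minimum at the reactant end of the path in the gas phase comes to 12.5 kcal/mol at B3LYP-D3(BJ)/def2-SVP, 16.5 kcal/mol at M06-2X/6-311+G(d,p), 15.9 kcal/mol at M06-2X/6-31G(d), 14.7 kcal/mol at ωB97X-D/def2-SVP and 14.4 kcal/mol at ωB97M-V/def2-TZVP. Concerning the climb, the blind forecast of 29.0 kcal/mol for the barrier in free energy (low modes after Grimme, 1 M) above the minimum at the reactant end of the path at ωB97M-V/def2-TZVP//B3LYP-D3(BJ)/def2-SVP in the gas phase lies 14.6 kcal/mol over the calculated value.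

And the two ends of the path? The step comes with a reaction energy of 0.9 kcal/mol in free energy (low modes after Grimme, 1 M) between the minima at the two ends of the path at ωB97M-V/def2-TZVP//B3LYP-D3(BJ)/def2-SVP in the gas phase. What does the surrounding medium do to the climb? Going from the gas phase to the SMD (solvation model based on density) continuum model of acetonitrile at B3LYP-D3(BJ)/def2-SVP, in electronic energy, moves the barrier, counted from the reactant at its lowest located minimum, by 0.3 kcal/mol, which counts as about the same. Going from the gas phase to the SMD (solvation model based on density) continuum model of toluene at B3LYP-D3(BJ)/def2-SVP, in electronic energy, moves the barrier, counted from the reactant at its lowest located minimum, by 0.2 kcal/mol, which counts as about the same.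

Turn now to the electrons, and note that the charges are IAO charges and the bond orders are of Wiberg's kind, in the IAO basis, at B3LYP-D3(BJ)/def2-SVP. At the saddle point you find an O1-C4 bond order of 0.50 at the transition state and an O7-C4 bond order of 0.50. The chain between the oxygens carries a C9-C5 bond order of 1.42 and a C3-O7 bond order of 1.42. Beside them stand an O1-C9 bond order of 1.38 and a C5-C3 bond order of 1.30.

What of the charges? The path begins with O1 with a charge of -0.39 e at the reactant end of the path and arrives at O1 with a charge of -0.36 e at the transition state. For the other oxygen you have O7 with a charge of -0.31 e at the reactant end of the path, then O7 with a charge of -0.36 e at the transition state. The acyl carbon shows C4 with a charge of 0.55 e at the reactant end of the path and C4 with a charge of 0.55 e at the transition state.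

How far have the two bonds come? O1-C4 has made 52% of its change in bond order, and O7-C4 has made 51% of its change in bond order. On average the two forming and breaking bonds stand at 51% of their change in bond order. As for the look of the transition state, the blind forecast that the transition state would be central holds: this is a central transition state.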